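`O=[C:3]([N:7]=[N+:4]=[N-:1])[c:6]1ccc(Cl)cc1`

A: The forecaster thought that dinitrogen should leave and the aryl carbon C6 should shift from C3 to N7 in one single event.

B: What does the drawing give it to work with?

A: The reactant is `[N-:1]=[N+:4]=[N:7][C:3](=O)[c:6]1ccc(Cl)cc1`. The azide chain N7, N4, N1 hangs on the carbonyl carbon C3, and C3 is joined to C6 of a six-membered ring with chlorine in the para position. The products are `[N:1]#[N:4]` and `O=[C:3]=[N:7][c:6]1ccc(Cl)cc1`. C6-N7 forms, C6-C3 breaks and N7-N4 breaks, and C3-N7 rises to a double bond and N4-N1 to a triple bond. The step drawn here, read from left to right, is a Curtius rearrangement.

B: Which bond did the forecaster treat as the driver?

A: The forecaster reasoned that the cleavage of N7-N4 would be the driving event. It expected that bond to be stretched considerably beyond its resting length at the transition state. The ring was thought to assist that cleavage with its electron density.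

B: And the bond from the ring to C3?

A: The forecaster expected C6-C3 to have only begun to lengthen at that point.

B: What look of the transition state did it draw from those two bonds?

A: The forecaster concluded that such a mixed picture would amount to a central position overall.

B: And the height of the barrier?

A: The forecaster judged that the para chlorine should have a small net effect on the ring. The barrier should then stay close to that of the same azide without chlorine, perhaps nudged slightly upward. From there it guessed a figure for the barrier.

B: Now the calculation. Start with N7-N4.

A: The path opens with N7-N4 measuring 1.24 Å at the reactant end of the path, and the transition state has N7-N4 measuring 1.76 Å at the transition state. The forecast of 1.82 Å for N7-N4 was 0.06 Å too long, which counts as a hit.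

B: And the bond to the ring?

A: The calculation has C6-C3 measuring 1.48 Å at the reactant end of the path and then C6-C3 measuring 1.55 Å at the transition state. For that bond, the forecast of 1.72 Å for C6-C3 was 0.17 Å too long.

B: What about the contact that has to form?

A: That one stands at C6-N7 measuring 2.11 Å, and it ends as C6-N7 measuring 1.39 Å at the product end of the path. For what comes next, charges are IAO charges and bond orders are Wiberg bond orders in the IAO basis, at B3LYP-D3(BJ)/def2-SVP.

B: Then how far has each bond come at the transition state?

A: The computed structure has N7-N4 with a bond order of 0.52 at the transition state, C6-C3 with a bond order of 0.80 and C6-N7 with a bond order of 0.18. Alongside them stand C3-N7 with a bond order of 1.40 and N4-N1 with a bond order of 2.85. Counted as progress, N7-N4 has covered 64% of the way to its product bond order. In the same terms, C6-C3 has covered 22% of the way to its product bond order, and C6-N7 has covered 16% of the way to its product bond order. The three forming and breaking bonds have made 34% of their change in bond order on average, with a synchronicity of 0.56 at the transition state. The blind forecast that the transition state would be central does not hold: this is an early transition state.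

B: And the sequence along the path?

A: The path runs in one stage, and along the path N7-N4 changes before C6-N7. Likewise, along the path C6-C3 lags behind N7-N4.

B: What happens to the charge at the atoms around the breaking bond?

A: For the middle nitrogen of the chain there is 0.36 e on N4 at the reactant end of the path, and then 0.15 e on N4 at the transition state. For its neighbour in the chain's root, the calculation has -0.32 e on N7 at the reactant end of the path and -0.26 e on N7 at the transition state.

B: That leaves the energy. How high is the climb?

A: Unless something else is named, an energy here is an electronic energy at ωB97M-V/def2-TZVP on geometries from B3LYP-D3(BJ)/def2-SVP in the gas phase, and a barrier is counted from the minimum at the reactant end of the path. The step as a whole comes to a -53.8 kcal/mol reaction energy in electronic energy between the minima at the two ends of the path at ωB97M-V/def2-TZVP//B3LYP-D3(BJ)/def2-SVP in the gas phase. The climb comes out as a 32.0 kcal/mol barrier in electronic energy above the minimum at the reactant end of the path at ωB97M-V/def2-TZVP//B3LYP-D3(BJ)/def2-SVP in the gas phase. The blind forecast of 28.0 kcal/mol for the barrier in electronic energy above the minimum at the reactant end of the path at ωB97M-V/def2-TZVP//B3LYP-D3(BJ)/def2-SVP in the gas phase was 4.0 kcal/mol too low.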